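`C[C:5]1(C)[C:9](=O)[O:1][C@@H:2]1c1ccncc1`

Start with what sits around the small ring in this compound. C2 carries one hydrogen and a pyridine ring, attached at the carbon opposite the ring nitrogen. Its neighbour C5 carries two methyl groups. C9 is the carbonyl carbon, and O1 bridges C9 and C2. The lactone ring has four members. The reaction as drawn is `C[C:5]1(C)[C:9](=O)[O:1][C@@H:2]1c1ccncc1>>C[C:5](C)=[CH:2]c1ccncc1.O=[C:9]=[O:1]`.

The step drawn here, read from left to right, is a loss of carbon dioxide from a beta-lactone ([2+2] cycloreversion to an alkene).

Reading the drawing, C5-C9 breaks and C2-O1 breaks. C5-C2 rises to a double bond, and O1-C9 rises to a double bond. C9 therefore leaves with both of its oxygens as carbon dioxide, while C2 and C5 stay behind in the alkene, with the pyridine ring on one end and the two methyl groups on the other.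

What should happen on the way there? The forecaster reasoned that no intermediate would appear, with a single saddle point between the ring and the two products. It reasoned that stretching C2-O1 would put positive character on a carbon conjugated with the pyridine ring, and that the negative character on O1 would spread into the carbonyl at C9. The forecaster thought the methyl groups on C5 would offer no comparable help at that stage, so it expected C2-O1 to give way ahead of C5-C9. It expected the strong driving force to pull the transition state toward the reactant side, and it expected the uneven stretching of the two bonds to pull the other way. The forecaster concluded that the transition state would be central. It expected the opening of the small ring and the aryl and methyl groups to bring the barrier down, and it guessed a single figure for that barrier.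

Now for the calculation. Barriers are counted from the minimum at the reactant end of the path; unless something else is named they are given in electronic energy, in the gas phase, at B3LYP-D3(BJ)/def2-SVP. In the same way, by bond order is meant the Wiberg bond order in the IAO basis.

The two ring bonds to watch along the path are C5-C9 and C2-O1, and the molecule is still a closed ring at the point to look at here. At 2% of the stretch of the path in which the bonds change the electronic energy at B3LYP-D3(BJ)/def2-SVP in the gas phase is 10.8 kcal/mol above the minimum at the reactant end of the path, with C5-C9 at 1.52 Å (bond order 0.91), C2-O1 at 1.65 Å (0.81).

Next comes the top of the climb. Where does the transition state lie? The transition state comes at 56% of the stretch of the path in which the bonds change. The blind forecast that the transition state would be central holds: judged by how far the bond changes have come, the transition state is central.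

What does it cost to reach that point? The calculation finds a barrier in electronic energy above the minimum at the reactant end of the path at B3LYP-D3(BJ)/def2-SVP in the gas phase that comes to 39.3 kcal/mol. Beside it stands a barrier in electronic energy above the minimum at the reactant end of the path at ωB97M-V/def2-TZVP//B3LYP-D3(BJ)/def2-SVP in the gas phase that comes to 45.7 kcal/mol. On the height of the saddle point, the blind forecast of 36.0 kcal/mol for the barrier in electronic energy above the minimum at the reactant end of the path at B3LYP-D3(BJ)/def2-SVP in the gas phase was 3.3 kcal/mol too low.

Do the two ring bonds change together or one after the other? A useful yardstick is the place on the path where each bond is halfway through its change. C2-O1 is half changed at 41% of the stretch of the path in which the bonds change, and C5-C9 is half changed at 62% of that stretch. At the saddle point itself, C2-O1 is further along than C5-C9 at the transition state. As for the sequence, the blind forecast that C2-O1 would change before C5-C9 along the path holds: along the path C2-O1 changes before C5-C9.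

Now the shape of the path as a whole. The forecast that the path would run in one stage holds: the path runs in one stage.

Beyond the saddle point, the same two ring bonds are again the ones to look at, since carbon dioxide can only leave once both have gone. At 76% of the stretch of the path in which the bonds change the electronic energy at B3LYP-D3(BJ)/def2-SVP in the gas phase is 29.1 kcal/mol above the minimum at the reactant end of the path, with C5-C9 at 1.98 Å (bond order 0.25), C2-O1 at 2.30 Å (0.04). At 76% of that stretch the path is not yet at its end: the energy there lies 45.3 kcal/mol above the minimum at the product end of the path. The whole step comes with a reaction energy of -16.2 kcal/mol in electronic energy between the minima at the two ends of the path at B3LYP-D3(BJ)/def2-SVP in the gas phase.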